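I start from the drawing: `CO/[CH:1]=[CH:5]/CCC/[CH:2]=[CH:4]/[C:6](F)=[CH2:8]>>CO[C@@H:1]1[CH2:8][C:6](F)=[CH:4][C@H:2]2CCC[C@H:5]21`. C1 carries a methoxy group through its oxygen. C1 is double-bonded to C5. C5 carries a chain of three methylene groups, and that chain ends at C2. Four carbons in a row, C2, C4, C6 and C8, hold two double bonds: C2 to C4 and C6 to C8. C6 carries the fluorine atom. C8 is a methylene end. So the reactant is one open chain with three carbon-carbon double bonds.

Now I compare the two sides. C8-C1 forms. C2-C5 forms. Those are the two new bonds. C1-C5 drops to a single bond. C8-C6 drops to a single bond. C4-C2 drops to a single bond. C6-C4 rises to a double bond. The methoxy group stays on C1, and the fluorine atom stays on C6. The product as drawn holds a six-membered ring fused to a five-membered ring. The three methylene groups lie in the five-membered ring.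

The step drawn here, read from left to right, is an intramolecular Diels-Alder reaction.

That settles the drawing. The energies and the bond changes along the path are still open, and I take them in turn. I fix my terms now. Unless something else is named, barriers are counted from the minimum at the reactant end of the path and given in electronic energy, in the gas phase, at B3LYP-D3(BJ)/def2-SVP. Also, by bond order is meant the Wiberg bond order in the IAO basis, by charge the IAO charge. The path has a single stage.

I look at the pair C8 and C1, and at the pair C2 and C5. At 4% of the stretch of the path in which the bonds change, the electronic energy at B3LYP-D3(BJ)/def2-SVP in the gas phase is 13.1 kcal/mol above the minimum at the reactant end of the path, with C8-C1 at 2.73 Å (bond order 0.06), C2-C5 at 2.57 Å (0.07).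

Where does the transition state lie? The transition state lies at 44% of the stretch of the path in which the bonds change.

How high is it? The calculation gives a 24.9 kcal/mol barrier at B3LYP-D3(BJ)/def2-SVP in the gas phase, in electronic energy, above the minimum at the reactant end of the path. Right beside it I put a 29.8 kcal/mol barrier at ωB97M-V/def2-TZVP//B3LYP-D3(BJ)/def2-SVP in the gas phase, in electronic energy, above the minimum at the reactant end of the path.

Is the transition state early or late? The two forming bonds have made 38% of their change in bond order at the transition state, on average: by that measure (under 40% early, over 60% late) it is early; where it lies on the way, in per cent of the stretch, is another measure. At the transition state the ring fusion is cis.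

Where do C8-C1 and C2-C5 stand on the other side of the barrier? At 96% of the stretch of the path in which the bonds change, the electronic energy at B3LYP-D3(BJ)/def2-SVP in the gas phase is 15.5 kcal/mol below the minimum at the reactant end of the path, with C8-C1 at 1.74 Å (bond order 0.90), C2-C5 at 1.65 Å (0.93).

The path goes on beyond the point at 96% of that stretch: the energy there is still 19.3 kcal/mol above the minimum at the product end of the path. For the step as drawn I write down a -34.8 kcal/mol reaction energy at B3LYP-D3(BJ)/def2-SVP in the gas phase, in electronic energy, between the minima at the two ends of the path.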